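`C=C/[CH:1]=[N+:2](/C)[CH2-:8].C[C:6]#[C:9]C(F)(F)F`

One group changes between the two reactions: the substituent on C9 of the alkyne partner is methylthio in one member and trifluoromethyl in the other. The other alkyne carbon, C6, carries a methyl group in both, and the second partner, `C=C/C=[N+](\[CH2-])C`, is the same molecule in both. The trifluoromethyl alkyne is `CC#CC(F)(F)F`; the methylthio case, drawn whole with labels, is `C=C/[CH:1]=[N+:2](/C)[CH2-:8].CS[C:9]#[C:6]C>>C=C[C@H:1]1[N:2](C)[CH2:8][C:9](SC)=[C:6]1C`.

Reading that drawing: C8, the methylene end, and C1, the carbon carrying the vinyl group, both flank N2. C8-C9 forms, C1-C6 forms, and the new ring holds C1, N2, C8, C9 and C6, five atoms. C6-C9, drawn triple in the alkyne, is drawn double in the product, and C1-N2 goes from double to single. The varied group sits directly on C9, an atom that gains a bond in this step. C6, the alkyne end of the other new bond, is the neighbour of C9.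

Open questions for later me: how far apart are the two barriers, what happens at the new bond on C9, what happens at the new bond one atom away on C6, and where does the step end?

For the energies, the setting, unless another is named: electronic energy, ωB97M-V/def2-TZVP//B3LYP-D3(BJ)/def2-SVP, the gas phase; a barrier is measured from the separated molecules. On the barrier itself, going from the trifluoromethyl member to the methylthio member raises the barrier in electronic energy above the separated molecules at ωB97M-V/def2-TZVP//B3LYP-D3(BJ)/def2-SVP in the gas phase by 3.3 kcal/mol, from -4.1 kcal/mol to -0.8 kcal/mol. Beside that pair comes a second one: the barrier in electronic energy above the separated molecules at B3LYP-D3(BJ)/def2-SVP in the gas phase for the methylthio member, -3.3 kcal/mol, is higher than that for the trifluoromethyl member, -7.0 kcal/mol.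

Now the two transition states, and a note for the bond talk: by bond order is meant the Wiberg bond order in the IAO basis, at B3LYP-D3(BJ)/def2-SVP. Start with C8-C9, the new bond on the carbon that carries the group. The two members are about the same in the C8-C9 distance and the mean share of their change in bond order that the two forming bonds have made, all at the transition state.

Then C1-C6, the new bond on the neighbouring alkyne carbon. C1-C6 at the transition state of the methylthio member, 2.59 Å, is shorter than that bond at the transition state of the trifluoromethyl member, 2.73 Å. Next, the two new bonds set against each other inside one member. In the methylthio case, C8-C9 at the transition state of the methylthio member, 2.37 Å, is shorter than C1-C6, 2.59 Å. In the trifluoromethyl case, C8-C9 at the transition state of the trifluoromethyl member, 2.37 Å, is shorter than C1-C6, 2.73 Å.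

How evenly do the two new bonds change? The synchronicity at the transition state of the trifluoromethyl member, 0.78, is smaller than that at the transition state of the methylthio member, 0.85. And where on the path do the two saddle points sit? The transition state is early in both members.

Where does the step end? The reaction energy in electronic energy between the separate, relaxed molecules of the two sides at ωB97M-V/def2-TZVP//B3LYP-D3(BJ)/def2-SVP in the gas phase for the methylthio member, -82.5 kcal/mol, is higher than that for the trifluoromethyl member, -86.6 kcal/mol.

Does the C1-C6 distance at the transition state go along with the barrier in this pair?

In this pair the lower barrier in electronic energy above the separated molecules at ωB97M-V/def2-TZVP//B3LYP-D3(BJ)/def2-SVP in the gas phase goes with the longer C1-C6 distance at the transition state.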